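`N[N:6]([CH:3]=O)[C:5](=O)O`

Let us begin with what stays the same. Both reactants carry on N6 an amino group, a formyl group with its carbon C3 and hydrogen H3, and a second carbonyl carbon, C5. In both, H3 moves across to C5: C5-H3 forms, C3-H3 breaks, N6-C5 breaks, and N6-C3 rises to a double bond. Both reactions give `N[N:6]=[C:3]=O`, and at the transition state the reacting atoms form a ring of four atoms.

What differs is the group on C5: hydroxy in `N[N:6]([CH:3]=O)[C:5](=O)O`, giving `O=CO`, and methyl in `CC(=O)N(N)C=O`, giving `CC=O`. The varied group sits on an atom that gains one bond and loses another in the same step. What does this swap do to the barrier? How do the bonds stand at each transition state? Where does the charge sit?

For the energies we adopt one convention: unless something else is named, an energy here is an electronic energy at ωB97M-V/def2-TZVP on geometries from B3LYP-D3(BJ)/def2-SVP in the gas phase, and a barrier is counted from the minimum at the reactant end of the path. The calculation finds that going from the methyl member to the hydroxy member raises the barrier in electronic energy above the minimum at the reactant end of the path at ωB97M-V/def2-TZVP//B3LYP-D3(BJ)/def2-SVP in the gas phase by 3.7 kcal/mol, from 74.7 kcal/mol to 78.4 kcal/mol.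

Now we turn to the two transition states, and we fix our terms for them: by bond order is meant the Wiberg bond order in the IAO basis, by charge the IAO charge, at B3LYP-D3(BJ)/def2-SVP. How far has each member come overall? On average the three forming and breaking bonds stand at 65% of their change in bond order at the transition state of the hydroxy member; on average the three forming and breaking bonds stand at 60% of their change in bond order at the transition state of the methyl member. We take the bonds around the varied carbon next, starting with the hydroxy member, where at the transition state of the hydroxy member, N6-C5 is less advanced than C3-H3. Turning to the methyl member, at the transition state of the methyl member, C5-H3 is less advanced than N6-C5.

Where on the path does each one stand? The transition state of the hydroxy member is late, and the transition state of the methyl member is central. How evenly do the bonds change? In the computed structures, the synchronicity at the transition state of the methyl member, 0.93, is larger than that at the transition state of the hydroxy member, 0.86. And where does each step end? In the calculation, the reaction energy in electronic energy between the minima at the two ends of the path at ωB97M-V/def2-TZVP//B3LYP-D3(BJ)/def2-SVP in the gas phase for the hydroxy member, 22.6 kcal/mol, is lower than that for the methyl member, 27.0 kcal/mol.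

Now we walk around the ring of reacting atoms and read the charges, beginning at the carbon that bears the varied group. Here the charge on C5 at the transition state of the methyl member, 0.37 e, is more negative than that at the transition state of the hydroxy member, 0.46 e. On the hydrogen in transit, the charge on H3 at the transition state of the methyl member, 0.04 e, is more positive than that at the transition state of the hydroxy member, 0.01 e. At the formyl carbon, the charge on C3 at the transition state of the hydroxy member, 0.52 e, is more positive than that at the transition state of the methyl member, 0.43 e. That leaves the nitrogen, where the charge on N6 at the transition state of the hydroxy member, -0.15 e, is more positive than that at the transition state of the methyl member, -0.29 e.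

Does the charge on N6 at the transition state go along with the barrier here?

In this pair the lower barrier in electronic energy above the minimum at the reactant end of the path at ωB97M-V/def2-TZVP//B3LYP-D3(BJ)/def2-SVP in the gas phase goes with the more negative charge on N6 at the transition state.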